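For the reaction `NC(=O)[C:5](=[CH2:8])/[CH:6]=[CH:7]\[CH3:1]>>NC(=O)/[C:5]([CH3:8])=[CH:6]/[CH:7]=[CH2:1]`, how high is the barrier, and where on the path does the transition state lie?

Answer: at the reactant end, C5 carries the amide group and stands between two carbons: the methylene end C8, to which it is double-bonded, and C6, to which it is single-bonded. C6 is double-bonded to C7, and that double bond is drawn with C5 and C1 on the same side. C7 holds the methyl carbon C1, and H1 is one of the hydrogens on C1. The five carbons C8, C5, C6, C7 and C1 thus form a chain, with H1 on the carbon at one end of it and the methylene carbon C8 at the other.

On the right of the arrow, the former H1 stands on C8, which is now a methyl carbon, and C1 is a methylene end. The double bonds of the chain lie at C5-C6 and C1-C7, and C5-C6 is drawn with C7 and C8 on the same side. The amide group stays on C5 on both sides of the arrow.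

The drawing therefore asks for these changes: H1-C8 forms and H1-C1 breaks. C1-C7 rises to a double bond, C6-C5 rises to a double bond, C7-C6 drops to a single bond and C5-C8 drops to a single bond. As drawn, from left to right, this step is a [1,5]-sigmatropic hydrogen shift.

The bond orders are of Wiberg's kind, in the IAO basis. What follows is electronic energy at B3LYP-D3(BJ)/def2-SVP in the gas phase wherever nothing else is named, with each barrier counted from the minimum at the reactant end of the path.

The atoms to look at on the path are H1, C8 and C1. 7% into the stretch of the path in which the bonds change, the electronic energy at B3LYP-D3(BJ)/def2-SVP in the gas phase stands at 15.1 kcal/mol above the minimum at the reactant end of the path; H1-C8 is 2.00 Å long (bond order 0.06), H1-C1 is 1.11 Å long (0.89).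

Where does the transition state lie? The transition state lies at 50% of the stretch of the path in which the bonds change.

How high does it stand? The calculation gives a 32.5 kcal/mol barrier in electronic energy above the minimum at the reactant end of the path at B3LYP-D3(BJ)/def2-SVP in the gas phase. Beside it stands a 37.0 kcal/mol barrier in electronic energy above the minimum at the reactant end of the path at ωB97M-V/def2-TZVP//B3LYP-D3(BJ)/def2-SVP in the gas phase.

How far has the change in bond order gone at that point? The two forming and breaking bonds have made 49% of their change in bond order at the transition state, on average: by that measure (under 40% early, over 60% late) it is central; where it lies on the way, in per cent of the stretch, is another measure. The path runs in one stage.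

Now to H1 once more, with C1 and C8 beside it. 76% into the stretch of the path in which the bonds change, the electronic energy at B3LYP-D3(BJ)/def2-SVP in the gas phase stands at 20.9 kcal/mol above the minimum at the reactant end of the path; H1-C8 is 1.13 Å long (bond order 0.82), H1-C1 is 1.80 Å long (0.11).

The point at 76% of that stretch is not the path's end: its energy stands 21.5 kcal/mol above the minimum at the product end of the path. Computed, this step has a reaction energy of -0.6 kcal/mol in electronic energy between the minima at the two ends of the path at B3LYP-D3(BJ)/def2-SVP in the gas phase.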